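Which groups sit on or next to the reacting atoms in `C[N:9]1[C:3](=[O:4])[C:5](=O)[CH:1]=[C:6]1c1ccc([N+](=O)[O-])cc1>>C/[N:9]=[C:6](\c1ccc([N+](=O)[O-])cc1)[CH:1]=[C:5]=O.[C-:3]#[O+:4]`? A methyl group sits on N9. C6 carries a phenyl ring with a nitro group para to its link to C6, and C1, the neighbour of C6, carries one hydrogen. C3 and C5 each carry a doubly bonded oxygen, and the one on C3 is O4.

The step drawn here, read from left to right, is a loss of carbon monoxide from a pyrrole-2,3-dione to an imidoylketene.

What is the molecule on the left? The reactant `C[N:9]1[C:3](=[O:4])[C:5](=O)[CH:1]=[C:6]1c1ccc([N+](=O)[O-])cc1` holds a ring of five atoms, one nitrogen and four carbons. Around that ring the order is N9, C3, C5, C1, C6, and a double bond joins C1 and C6.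

What stands on the right? One product, `C/[N:9]=[C:6](/[CH:1]=[C:5]=O)c1ccc([N+](=O)[O-])cc1`, has lost the five-membered ring, and its chain holds N9, C6, C1, C5 and the oxygen on C5, in that order. The other product, `[C-:3]#[O+:4]`, is carbon monoxide, made up of C3 and O4. As drawn, C3 bears a formal negative charge there and O4 a formal positive one.

Which bonds are gone, and which are new? N9-C3 breaks, and C3-C5 breaks. No pair of atoms on the right is bonded that was apart on the left.

Which of the remaining bonds change their drawn order? N9-C6 rises to a double bond. C5-C1 rises to a double bond, which gives C5 two neighbours, C1 and its oxygen, each joined to it by a double bond. C1-C6 drops to a single bond. C3-O4 rises to a triple bond.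

The geometries come from B3LYP-D3(BJ)/def2-SVP and stay the same at both levels; reaction energies are differences between the separate, relaxed molecules of the two sides; the comparison is of electronic energies in the gas phase.

This step's reaction energy reads 40.7 kcal/mol at B3LYP-D3(BJ)/def2-SVP and 29.8 kcal/mol at ωB97M-V/def2-TZVP, a shift of -10.9 kcal/mol.

Within the class, over 226 counted steps, the same change of level shifts the reaction energy by -10.5 kcal/mol in the median, by -11.2 kcal/mol to -9.6 kcal/mol in eight of ten; this step, one of those counted, lies inside that span.

With a further step of this class in hand, its reaction energy at B3LYP-D3(BJ)/def2-SVP less 10.5 kcal/mol stands for the one at ωB97M-V/def2-TZVP, with a margin of 0.9 kcal/mol, as far as that span reaches from the median; such a margin covers the move from one level to the other and says nothing of the error left at the second.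

This step by the rule: 40.7 kcal/mol less 10.5 kcal/mol comes to 30.2 kcal/mol; the calculation at ωB97M-V/def2-TZVP has 29.8 kcal/mol, a gap of 0.4 kcal/mol, inside the margin.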